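On the board we have two molecules, `CC[C:8]#[N+:9][O-:1]` and `CN(C)/[CH:6]=[CH:3]/C#N`. One is a nitrile oxide carrying an ethyl group; the other is an alkene with a dimethylamino group at one end and a cyano group at the other. In the ring product `CC[C:8]1=[N:9][O:1][C@H:6](N(C)C)[C@H:3]1C#N` two new bonds are drawn: C8-C3 forms and O1-C6 forms. In the calculation the reactant end of the path is one complex in which the two partners lie side by side.

Reactant end of the path, transition state, product end: in that order, the Wiberg orders (IAO basis, at B3LYP-D3(BJ)/def2-SVP) of the bonds that change: C8-C3 0.00, 0.33, 0.95; O1-C6 0.01, 0.18, 0.86; C8-N9 2.35, 2.10, 1.82; C3-C6 1.57, 1.37, 0.95; N9-O1 1.39, 1.33, 1.05.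

C8-C3 joins the nitrile oxide carbon, the one bearing the ethyl group, to the alkene carbon that carries the cyano group; O1-C6 joins the terminal oxygen to the alkene carbon that carries the dimethylamino group. For these two we read that among the bonds that form or break the one furthest along at the transition state is C8-C3, which forms, at 35% of its change in bond order; the one least far along is O1-C6, which forms, at 19%. A synchronicity of 1 would mean that the bonds that form or break (C8-C3 and O1-C6) have all gone through the same share of their change in bond order at the transition state; it is 0.72, and the bonds that only change their order are not counted in it.

In e, and once more in the order reactant end of the path, transition state, product end, the labelled atoms bear these IAO charges, at B3LYP-D3(BJ)/def2-SVP: C8 0.03, 0.05, 0.11; N9 0.27, 0.15, -0.08; O1 -0.42, -0.41, -0.30; C3 -0.33, -0.27, -0.18; C6 0.02, 0.04, 0.17.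

N9 is the central atom of the nitrile oxide, drawn with a formal positive charge between the carbon C8 and the oxygen O1, and in the ring it is drawn neutral. The computed charges show that on the way to the transition state N9 has become more negative by 0.12 e: the largest such shift among the labelled atoms. Of the whole shift in charge on the labelled atoms the larger part lies after the transition state. Added up over the changing bonds that end at one atom, the Wiberg orders at the reactant end of the path, at the transition state and at the product end come to: N9 (C8-N9 and N9-O1): 3.74, 3.43, 2.87, at the transition state neither lowest nor highest by as much as 0.10.

For the ring of five reacting atoms at the transition state we write on the board, as the calculation's result, a barrier in electronic energy above the separated molecules at ωB97M-V/def2-TZVP//B3LYP-D3(BJ)/def2-SVP in the gas phase that comes to 10.9 kcal/mol.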